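Bonds to make and break in `[N-:3]=[N+:9]=[O:7].O=C1C=CC(=O)N1C[CH:4]=[CH2:8]>>O=C1C=CC(=O)N1C[C@H:4]1[O:7][N:9]=[N:3][CH2:8]1`: O7-C4 and N3-C8 are the two that form, and no bond breaks outright in the drawn structures.

The step drawn here, read from left to right, is a 1,3-dipolar cycloaddition of nitrous oxide to an alkene.

Nitrous oxide, `[N-:3]=[N+:9]=[O:7]`, is a chain of three atoms. N3 stands at one end with the formal minus charge, N9 stands in the middle with the formal plus charge, and O7 stands at the other end. N3-N9 and O7-N9 are both drawn as double bonds.

The alkene `[CH2:8]=[CH:4]CN1C(=O)C=CC1=O` has two carbon-carbon double bonds as drawn, and C4-C8 is the one that reacts. C8 is a methylene end with two hydrogens. C4 has one hydrogen and is bonded to an unlabelled methylene carbon, which is bonded in turn to the nitrogen of a five-membered imide ring. In that ring the nitrogen is flanked by two carbonyl carbons, and these two are linked through the other carbon-carbon double bond. The imide ring carries no labels and is drawn the same on both sides of the arrow.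

Now the pairing of the ends: O7, the oxygen end of the chain, bonds to C4, the alkene carbon with the substituent, and N3, the nitrogen end, bonds to C8. O7-N9 drops to a single bond, and C4-C8 drops to a single bond. N3-N9 is drawn as a double bond on both sides. The two molecules combine one to one, every atom is kept, and no hydrogen changes its partner.

The product `O=C1C=CC(=O)N1C[C@@H:4]1[CH2:8][N:3]=[N:9][O:7]1` has a new five-membered ring of C4, O7, N9, N3 and C8, and it carries no formal charges. O7 now bears C4 and N9, N3 bears N9 and C8, and C8 is a ring methylene. C4 bears O7, C8, one hydrogen and the methylene carbon leading to the imide, with its configuration drawn as a defined stereocentre.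

In this class two molecules meet at the saddle point; level, geometries and harmonic frequencies: B3LYP-D3(BJ)/def2-SVP, gas phase; both barriers count from the separated molecules.

The energy that vibrations keep at absolute zero, the zero-point energy, differs between starting point and saddle point: that difference is added.

This reaction's barrier: 21.7 kcal/mol in electronic energy, 22.9 kcal/mol with zero-point energy; the correction is +1.2 kcal/mol.

In the 76 reactions counted for this class the median correction is +0.8 kcal/mol, four in five from +0.5 kcal/mol to +1.1 kcal/mol.

Among these reactions a correction of +0.8 kcal/mol brought the electronic barrier to the one with zero-point energy, within a margin of 0.3 kcal/mol, in at least four cases in five.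

This reaction's own sum, 22.5 kcal/mol, misses the computed 22.9 kcal/mol by 0.4 kcal/mol: outside the margin.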